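In `C(C[N:6](C[C@H]1COc2c(cccc2)O1)CC(N1c2cnn(c(c2SCCC1)=O)C)=O)C[CH2:5][Br:8]>>C1Sc2c(N(CC1)C(C[N+:6]1([CH2:5]CCC1)C[C@@H]1Oc3ccccc3OC1)=O)cnn(C)c2=O.[Br-:8]`, N6 is a tertiary amine nitrogen with three carbon groups on it: a methylene next to an amide carbonyl, a methylene attached to a ring with two oxygens, and a four-carbon chain. The terminal carbon of that chain is C5, a methylene end that bears Br8. In the product, a five-membered ring holds the positively charged nitrogen, and bromide is a separate anion.

As drawn, the step is a cyclisation in which an amine expels bromide from its own chain.

Which bonds change? N6-C5 forms and C5-Br8 breaks.

What should this cost? The forecaster reasoned that separating a cation from a departing anion would be expensive. It expected the good leaving group to help only in part. The forecaster argued that the large polarizable molecule would stabilize the charge-separated transition state, and that this would put the barrier below that of small amines.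

What shape should the transition state have? The forecaster judged that it would be late. It reasoned that bromide would have to carry substantial charge before the energy turned over, so the carbon-bromine bond should be greatly stretched. The forming bond was expected to be fairly short and somewhat longer than the final ammonium bond.

What does the calculation show for these two bonds? The reactant has C5-Br8 at 1.95 Å at the start of the path. The optimised transition state shows 1.98 Å for N6-C5 and 2.55 Å for C5-Br8 at the transition state. The closed ring has an N6-C5 distance of 1.51 Å at the path's product end. For the forming bond, the blind guess of 2.02 Å for N6-C5 at the saddle was 0.04 Å too long. The guess of 2.60 Å for C5-Br8 lay 0.05 Å too long.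

How far has each bond changed in terms of electrons shared? The Wiberg bond orders are those of GFN2-xTB. The saddle point carries an N6-C5 bond order of 0.36 in the transition state and a C5-Br8 bond order of 0.51.

How high is the climb? Gas-phase electronic energy is meant, measured from the reactant-side minimum, unless said otherwise. The origin of the energies and geometries is a neural network potential, OrbMol v2. The calculation returns a 26.8 kcal/mol barrier. The blind forecast of 24.0 kcal/mol for the barrier lay 2.8 kcal/mol too low. The path began from one starting conformer.

And the balance of the whole step? The two sides of the ring closure stand at a reaction energy of -2.5 kcal/mol, from one end of the path to the other, with the products together as an ion pair. The potential stands in for ωB97M-V/def2-TZVPD.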